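Look with me at the reacting atoms in `COC/[C:10](=[CH:9]/[CH-:4][N+:6](C)=[CH2:3])[CH3:1]>>COC[C:10](/[CH:9]=[CH:4]\[N:6](C)[CH3:3])=[CH2:1]`. On the left, C1 is a methyl carbon on C10, and C10 also carries a methoxymethyl group and is double-bonded to C9. The step drawn here, read from left to right, is a [1,6] shift of hydrogen from a methyl group, cis to the dipole on the far carbon of the vinyl group, to the methylene end of a vinyl azomethine ylide, giving an N-methyl-1-aminodiene. What is the molecule on the left? It has no net charge, yet it bears two formal charges: a positive one on N6 and a negative one on C4. N6 carries a methyl group, is double-bonded to the methylene carbon C3 and is single-bonded to C4, and C4 is joined to C9. And on the right? You have a molecule without formal charges, a diene with C1 as its methylene end and a dimethylamino group on its other end, at C4. The diene is drawn with C10 and N6 cis across C9-C4. Which bonds are new, and which are gone? H1-C3 forms and H1-C1 breaks: H1 passes from C1 to C3, and C3 is now a methyl carbon on N6. C1-C10 rises to a double bond, and C9-C4 rises to a double bond. C10-C9 drops to a single bond, and N6-C3 drops to a single bond. All energies are electronic energies in the gas phase; reaction energies are differences between the reactant and the product, each at its lowest located minimum; one set of geometries, optimised at B3LYP-D3(BJ)/def2-SVP, serves both levels. At M06-2X/def2-TZVP this step's reaction energy is -20.0 kcal/mol; at ωB97M-V/def2-TZVP it is -21.7 kcal/mol; that is a shift of -1.7 kcal/mol. Within the class, over 127 counted steps, the median shift is -1.7 kcal/mol and eight of ten fall between -2.6 kcal/mol and -1.0 kcal/mol; this step, not one of those counted, lies inside that span. With a further step of this class in hand, take 1.7 kcal/mol off the value at M06-2X/def2-TZVP, and the result estimates that step's reaction energy at ωB97M-V/def2-TZVP, usually to within 0.9 kcal/mol (how far that span reaches from its median); it is the shift's spread that the margin measures: how near either level comes to the true value is another matter; the margin, 0.9 kcal/mol, is more than half of the median's 1.7 kcal/mol: the rule tells which way the reaction energy shifts rather than by how much. Worked on this step, -20.0 kcal/mol less 1.7 kcal/mol makes -21.7 kcal/mol: the value at ωB97M-V/def2-TZVP, to the tenth; the rule aside, 1.7 kcal/mol separates the value at M06-2X/def2-TZVP from the value at ωB97M-V/def2-TZVP.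

How often such an estimate holds was counted on some computed cases of the class; for further cases it may hold less often.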